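Which bonds change in the step `FC(F)(F)[C:5]#[N+:7][S-:8].CS[CH:3]=[CH2:2]>>CS[C@@H:3]1[C:5](C(F)(F)F)=[N:7][S:8][CH2:2]1`, and what barrier does the calculation give for it? The step drawn here, read from left to right, is a 1,3-dipolar cycloaddition of a nitrile sulfide to an alkene.

C5-C3 and S8-C2 are the two bonds to be made. No bond breaks: C5-N7 drops from a triple to a double bond, and C3-C2 drops to a single bond.

The nitrile sulfide `FC(F)(F)[C:5]#[N+:7][S-:8]` is a chain of three reacting atoms, C5, N7 and S8. C5 bears a trifluoromethyl group and is joined to N7 by the triple bond. N7 carries the formal positive charge and is bonded to S8, a terminal sulfur atom with the formal negative charge, and the molecule is neutral overall.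

The alkene `[CH2:2]=[CH:3]SC` is methyl vinyl sulfide. Its C3 bears one hydrogen and a methylthio group, whose sulfur links C3 to the methyl group. Its C2 is a methylene end with two hydrogens.

The new bonds join C5, the carbon with the trifluoromethyl group, to C3, the alkene carbon with the methylthio group, and they join the terminal sulfur S8 to the methylene end C2.

The product `CS[C@H:3]1[CH2:2][S:8][N:7]=[C:5]1C(F)(F)F` is a neutral five-membered ring of C3, C5, N7, S8 and C2, and it carries no formal charges. C3 is now a stereocentre with its hydrogen and methylthio group, drawn as one of its two mirror forms.

Both barriers are electronic energies in the gas phase, counted from the complex of the two partners, on geometries from B3LYP-D3(BJ)/def2-SVP. The two molecules first bind to a complex that lies 2.5 kcal/mol below them at B3LYP/def2-SVP; from the separated molecules the saddle point stands at 9.3 kcal/mol: the barriers here count from the complex, where the climb starts. The depth of the complex is no sharp number here: in a double-zeta basis close partners borrow each other's basis functions, and that lowers both the complex and the transition state by a few kcal/mol against the separated molecules. From B3LYP/def2-SVP to B3LYP-D3(BJ)/def2-SVP this step's barrier goes from 11.8 kcal/mol to 9.4 kcal/mol: by -2.4 kcal/mol. Of its class 667 steps are computed alike: for them that move has a median of -2.7 kcal/mol, and eight of ten lie between -3.8 kcal/mol and -1.2 kcal/mol: this step lies inside that span. For a next step of this class computed alike: add the class's median to the barrier at B3LYP/def2-SVP and allow for 1.5 kcal/mol: in eight of ten or more of these steps the sum lay that near the barrier at B3LYP-D3(BJ)/def2-SVP. For this step too the sum came within the allowance: 9.1 kcal/mol, 0.3 kcal/mol from its barrier at B3LYP-D3(BJ)/def2-SVP; without the median added the miss is 2.4 kcal/mol; this step is itself among the 667 steps counted.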